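`CO[C-:1]([CH:9]=[CH2:6])[N+:2]#[C:7]C>>CO[C:1]1=[CH:9][CH2:6][C:7](C)=[N:2]1`

`C[C:7]#[N+:2][C-:1](c1ccc(C(F)(F)F)cc1)[CH:9]=[CH2:6]>>C[C:7]1=[N:2][C:1](c2ccc(C(F)(F)F)cc2)=[CH:9][CH2:6]1`

Read from left to right, both reactions drawn here are of one class: each is a 1,5-electrocyclisation of a C-vinyl nitrile ylide.

Same in the methoxy member and the 4-(trifluoromethyl)phenyl member: the five atoms that react. Each reactant is an open chain in which C1 carries the formal minus charge and N2 the formal plus charge. N2 is triple-bonded to C7, and C7 carries a methyl group. C1 also holds a vinyl unit, with C9 double-bonded to the methylene end C6.

C7-C6 forms and closes the ring; no bond breaks as drawn. In the same step C1-C9 rises to a double bond and C9-C6 drops to a single bond. The triple bond at N2 is drawn as a double bond to C7 in the product, and the formal charges are gone.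

The one change is the group on C1. The methoxy member has a methoxy group there, joined through its oxygen. The 4-(trifluoromethyl)phenyl member has a phenyl ring joined through a ring carbon, with the trifluoromethyl group on the ring carbon opposite that attachment. C1 is not an end of the new bond: it lies two bonds from C7 through N2 and two bonds from C6 through C9.

Each product is a neutral five-membered ring with one nitrogen in it. C6 is now the ring's methylene, C7 keeps its methyl group, and C1 keeps the varied group.

The numbers compared are electronic energies at B3LYP-D3(BJ)/def2-SVP; the two barriers have one kind of zero: the reactant at its lowest located minimum; at 1.0 kcal/mol or less a gap counts as too close to call; both media are asked on one set of geometries, optimised in the gas phase.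

The methoxy member comes to a barrier of 10.1 kcal/mol in the gas phase, the 4-(trifluoromethyl)phenyl member to one of 11.5 kcal/mol; the gap is 1.4 kcal/mol, and the lower barrier is the methoxy member's.

The barriers in a conductor-like polarizable continuum model of toluene are 10.0 kcal/mol for the methoxy member and 11.4 kcal/mol for the 4-(trifluoromethyl)phenyl member; the methoxy member's is the lower by 1.4 kcal/mol.

The barriers move by -0.1 kcal/mol for the methoxy member and by -0.1 kcal/mol for the 4-(trifluoromethyl)phenyl member between the gas phase and the conductor-like model of toluene: taken as the 4-(trifluoromethyl)phenyl member's barrier less the methoxy member's, the gap is +1.4 kcal/mol before the change and after, no move to the tenth.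

With 112 pairs of 98 reactions of this class counted, barriers move by 0.1 kcal/mol in the median, gaps by 0.1 kcal/mol, each taken without its sign; in eight of ten pairs the gap moves by 0.3 kcal/mol at most; where the gap is called in the gas phase, in 57 pairs, the order holds in the conductor-like model of toluene in 53, turns in none and is too close to call in 4; the count holds this pair too.

When a further pair of the class is taken up, the gap in the gas phase carries over to the conductor-like model of toluene as it is, within 0.3 kcal/mol in eight cases of ten; a barrier by itself moves by 0.1 kcal/mol in the median, no further than a gap (0.1 kcal/mol); what is counted is how the change of medium carries through a pair, not the error of the continuum model.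

Here the gap moves by 0.0 kcal/mol and so lies within the 0.3 kcal/mol that eight of ten keep; and the order stands: the lower barrier is the methoxy member's in the gas phase and in the conductor-like model of toluene.

How often such an estimate holds was counted on some computed cases of the class; for further cases it may hold less often.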